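Bonds to account for in `F[C:6]Cl.Clc1ccc([SiH3:3])cc1>>F[C@@H:6](Cl)[SiH2:3]c1ccc(Cl)cc1`: C6-Si3 forms, C6-H3 forms, Si3-H3 breaks. That is the whole list for these notes: two bonds made, one broken. One partner is `F[C:6]Cl`. Its C6 carries a fluorine and a chlorine, two substituents and no hydrogen, so both new bonds have to end on this one carbon. The other partner is `Clc1ccc([SiH3:3])cc1`. Its Si3 carries three hydrogens and a benzene ring, and the ring has a chlorine on the carbon opposite the one bonded to Si3. H3 is one of those three hydrogens; the other two stay on Si3 and the ring keeps all its bonds. The product is `F[C@@H:6](Cl)[SiH2:3]c1ccc(Cl)cc1`. Reading it atom by atom: C6 holds fluorine, chlorine, the former H3 and Si3, four substituents, and Si3 holds C6, the ring and two hydrogens, also four. So H3 has moved from Si3 to C6, and C6 and Si3 are joined to each other.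

As drawn, from left to right, this step is an insertion of a singlet carbene into the Si-H bond of a hydrosilane.

Two conventions to keep in mind for everything below. Here the level is B3LYP-D3(BJ)/def2-SVP in the gas phase, energies are told in electronic energy and a barrier is measured from the complex of the two partners, save where something else is named. For the bonds, the bond orders are of Wiberg's kind, in the IAO basis.

The atoms to keep an eye on are C6, Si3 and H3, and the three distances between them. Once 1% of the stretch of the path in which the bonds change lies behind, the electronic energy at B3LYP-D3(BJ)/def2-SVP in the gas phase has come to 3.6 kcal/mol above the complex of the two partners; C6-Si3 measures 2.93 Å (bond order 0.07), C6-H3 measures 2.47 Å (0.03), Si3-H3 measures 1.50 Å (0.90).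

Now the saddle point of this path. Where does the transition state lie? The transition state lies at 65% of the stretch of the path in which the bonds change. And how high does it stand? In the calculation the climb comes out as an 8.0 kcal/mol barrier at B3LYP-D3(BJ)/def2-SVP in the gas phase, in electronic energy, above the complex of the two partners, with an 8.2 kcal/mol barrier at ωB97M-V/def2-TZVP//B3LYP-D3(BJ)/def2-SVP in the gas phase, in electronic energy, above the complex of the two partners beside it. How far have C6-Si3, C6-H3 and Si3-H3 changed at that saddle point? The three forming and breaking bonds have made 38% of their change in bond order at the transition state, on average: by that measure (under 40% early, over 60% late) it is early; where it lies on the way, in per cent of the stretch, is another measure. The path has a single stage.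

Now read C6-H3, Si3-H3 and C6-Si3 again, on the other side of the saddle point. Once 99% of the stretch of the path in which the bonds change lies behind, the electronic energy at B3LYP-D3(BJ)/def2-SVP in the gas phase has come to 27.5 kcal/mol below the complex of the two partners; C6-Si3 measures 1.96 Å (bond order 0.79), C6-H3 measures 1.12 Å (0.90), Si3-H3 measures 2.05 Å (0.04). From the point at 99% of that stretch the energy has 37.9 kcal/mol yet to fall to the minimum at the product end of the path. For the step as drawn, the calculation gives a reaction energy of -65.4 kcal/mol at B3LYP-D3(BJ)/def2-SVP in the gas phase, in electronic energy, between the minima at the two ends of the path.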